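Let us look at what sits on the reacting atoms in `C[N:7](C)C.C=CC[CH2:9][Br:1]>>C=CC[CH2:9][N+:7](C)(C)C.[Br-:1]`. N7 carries three methyl groups and a lone pair. C9 is a methylene end: it carries two hydrogens, Br1 and one further methylene group, and the vinyl group stands on that neighbour. On the right of the arrow N7 has four carbons and a formal positive charge, and Br1 stands alone as bromide with a formal negative charge. So N7-C9 forms and C9-Br1 breaks, and these are the two bonds that change. The step drawn here, read from left to right, is a Menshutkin reaction (an amine with an alkyl halide).

Let us follow a forecaster who had the structures alone. One would expect the lone pair on N7 to attack C9 from the side opposite Br1. The forecaster pictured a carbon with partial bonds to both N7 and Br1. The forecaster reasoned that the vinyl group was too far out to conjugate with C9. It reasoned that the substrate would behave like an ordinary unbranched primary bromide. The forecaster thought the methyl groups made N7 a good nucleophile. Bromide should leave well. From these points the forecaster inferred a height for the barrier above the separated molecules. For the reaction energy the forecaster argued that charge separation would carry a cost. It reasoned that the continuum would favour the two ions over the neutral molecules, and that a strong carbon-nitrogen bond would replace a weaker carbon-bromine bond. The forecaster concluded that the step should run clearly downhill.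

Let us now put heights on the board. We fix the terms here: barriers are counted from the separated molecules; unless something else is named they are given in electronic energy, in a conductor-like polarizable continuum model of acetonitrile, at ωB97M-V/def2-TZVP//B3LYP-D3(BJ)/ma-def2-SVP (with p functions on hydrogen); the geometries were optimised in that medium too. For the climb to the saddle point the calculation gives an 11.4 kcal/mol barrier in electronic energy above the separated molecules at ωB97M-V/def2-TZVP//B3LYP-D3(BJ)/ma-def2-SVP (with p functions on hydrogen) in a conductor-like polarizable continuum model of acetonitrile. The blind forecast of 23.0 kcal/mol for the barrier in electronic energy above the separated molecules at ωB97M-V/def2-TZVP//B3LYP-D3(BJ)/ma-def2-SVP (with p functions on hydrogen) in a conductor-like polarizable continuum model of acetonitrile came out 11.6 kcal/mol too high.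

Now the zero itself. The reactant end of the path is a minimum, the complex of the two partners, and it offers a starting point of its own. From that complex we read a 13.7 kcal/mol barrier in electronic energy above the complex of the two partners at ωB97M-V/def2-TZVP//B3LYP-D3(BJ)/ma-def2-SVP (with p functions on hydrogen) in a conductor-like polarizable continuum model of acetonitrile. How far apart do the two zeros lie at the level of the geometries? Counted from the complex of the two partners the barrier in electronic energy at B3LYP-D3(BJ)/ma-def2-SVP (with p functions on hydrogen) in a conductor-like polarizable continuum model of acetonitrile is 2.7 kcal/mol higher than counted from the separated molecules. One caution: in a basis of this size each partner borrows the other's basis functions once the two are close, which lowers the complex and the transition state by a few kcal/mol against the separated molecules (basis-set superposition).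

Next we keep the geometries and vary only the level of the energy. On the geometries optimised at B3LYP-D3(BJ)/ma-def2-SVP (with p functions on hydrogen), the saddle point's and those of the minima on both sides, the barrier in electronic energy above the separated molecules in a conductor-like polarizable continuum model of acetonitrile comes to 5.9 kcal/mol at B3LYP-D3(BJ)/ma-def2-SVP (with p functions on hydrogen), 6.9 kcal/mol at B3LYP-D3(BJ)/def2-TZVP, 10.0 kcal/mol at PBE0-D3(BJ)/def2-TZVP, 11.5 kcal/mol at ωB97X-D/def2-TZVP and 11.4 kcal/mol at ωB97M-V/def2-TZVP.

Where does the step lead? We write down a reaction energy in electronic energy between the minima at the two ends of the path at ωB97M-V/def2-TZVP//B3LYP-D3(BJ)/ma-def2-SVP (with p functions on hydrogen) in a conductor-like polarizable continuum model of acetonitrile that comes to -27.5 kcal/mol. We add a reaction energy in electronic energy between the minima at the two ends of the path at B3LYP-D3(BJ)/ma-def2-SVP (with p functions on hydrogen) in a conductor-like polarizable continuum model of acetonitrile that comes to -29.2 kcal/mol. We also have a reaction energy in electronic energy between the separate, relaxed molecules of the two sides at ωB97M-V/def2-TZVP//B3LYP-D3(BJ)/ma-def2-SVP (with p functions on hydrogen) in a conductor-like polarizable continuum model of acetonitrile that comes to -25.0 kcal/mol. The blind forecast of -13.0 kcal/mol for the reaction energy in electronic energy between the separate, relaxed molecules of the two sides at ωB97M-V/def2-TZVP//B3LYP-D3(BJ)/ma-def2-SVP (with p functions on hydrogen) in a conductor-like polarizable continuum model of acetonitrile came out 12.0 kcal/mol too high.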